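Bonds to make and break, reading `[CH:4]#[N+:2][NH-:5].CC(C)N(C)[C:3]#[N:9]>>CC(C)N(C)[c:3]1[nH:5][n:2][cH:4][n:9]1`: C4-N9 and N5-C3 are the two to make, and none is drawn as broken outright.

The step drawn here, read from left to right, is a 1,3-dipolar cycloaddition of a nitrile imine to a nitrile.

The left partner is the nitrile imine, a chain of three atoms: C4 carries one hydrogen and is triple-bonded to N2, N2 carries the formal positive charge, and N5 carries one hydrogen and the formal negative charge. The right partner is a cyanamide: C3 is triple-bonded to N9, and its other bond runs to an amine nitrogen carrying a methyl group and an isopropyl group. C4-N2 and N9-C3, both triple in the reactants, are ring bonds in the product. That product is a neutral triazole, a new five-membered ring of all five labelled atoms, with the amino group on C3 and one hydrogen each on C4 and N5.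

Both barriers are electronic energies in the gas phase, counted from the separated molecules, on geometries from B3LYP-D3(BJ)/def2-SVP. This step's barrier is 5.6 kcal/mol at B3LYP-D3(BJ)/def2-SVP and 8.6 kcal/mol at B3LYP-D3(BJ)/def2-TZVP: it moves by +3.0 kcal/mol. That move has a median of +3.6 kcal/mol in its class (39 steps computed alike) and runs from +2.6 kcal/mol to +4.2 kcal/mol in eight of ten: this step lies inside that span. For a next step of this class computed alike: add the class's median to the barrier at B3LYP-D3(BJ)/def2-SVP and allow for 1.0 kcal/mol: in eight of ten or more of these steps the sum lay that near the barrier at B3LYP-D3(BJ)/def2-TZVP. This step's own two misses: 3.0 kcal/mol with nothing added, 0.6 kcal/mol with the median added (9.2 kcal/mol against 8.6 kcal/mol); the second is within the allowance. This step is one of the 39 steps counted.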